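As drawn in `CO[B:6](OC)[CH2:5]/[CH:2]=[CH:1]/C.[CH2:4]=[O:3]>>CO[B:6](OC)[O:3][CH2:4][C@@H:1](C)[CH:2]=[CH2:5]`, boron B6 carries two methoxy groups and the methylene carbon C5. C5 is joined to C2, one end of the C1-C2 double bond, and C1, the other end, bears a methyl group and one hydrogen. The methyl group on C1 and C5 on C2 stand trans across that double bond. The second molecule is formaldehyde: its carbon C4 bears two hydrogens and a double bond to O3. As drawn, from left to right, this step is an allylboration of an aldehyde. Boron has three neighbours in the reactant, two methoxy oxygens and C5. The carbonyl oxygen O3 binds to this boron: the new bond B6-O3 forms, and C5-B6 breaks. The carbon end of the carbonyl group binds to the methyl-bearing alkene carbon: the new bond C1-C4 forms. C1 stands two bonds from C5, the carbon that loses boron. In the same step, C1-C2 drops to a single bond and C2-C5 rises to a double bond, while O3-C4 drops to a single bond. At the saddle point the reacting atoms form a ring of six atoms, running C1, C2, C5, B6, O3, C4 and back to C1, in the shape of a boat. The product is a borate ester: B6 bears three oxygens, and O3 links it to the methylene carbon C4. C1 is a stereocentre that bears a hydrogen, a methyl group, C4 and a vinyl group made up of C2 and the terminal methylene C5. Counted from the separated molecules: electronic energies, gas phase, geometries from B3LYP-D3(BJ)/def2-SVP throughout. At M06-2X/def2-TZVP this step's barrier is 6.9 kcal/mol, at ωB97M-V/def2-TZVP 9.1 kcal/mol: a move by +2.2 kcal/mol. The class's own record, 70 steps computed alike: a median move of +2.2 kcal/mol, eight of ten from +1.6 kcal/mol to +2.9 kcal/mol: this step lies inside that span. A next step of this class computed alike: its barrier at M06-2X/def2-TZVP plus the class's median, give or take 0.7 kcal/mol, is what to expect at ωB97M-V/def2-TZVP: it held in eight of ten or more of these steps. For this step the sum is 9.1 kcal/mol and the barrier at ωB97M-V/def2-TZVP 9.1 kcal/mol: 0.0 kcal/mol apart, within the allowance; taken as it is, the barrier at M06-2X/def2-TZVP misses that at ωB97M-V/def2-TZVP by 2.2 kcal/mol; this step is itself among the 70 steps counted.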